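The bonds that have to be made and broken are read from the labels of `CC(=O)[C:1]#[N+:7][N-:4]C.Clc1cccc([C:2]#[N:6])c1>>CC(=O)[c:1]1[n:7][n:4](C)[c:2](-c2cccc(Cl)c2)[n:6]1`. As drawn, from left to right, this step is a 1,3-dipolar cycloaddition of a nitrile imine to a cyano group. Two bonds form, C1-N6 and N4-C2, and each joins an atom of one reactant to an atom of the other. No pair of atoms bonded on the reactant side is parted on the product side. The nitrile imine `C[N-:4][N+:7]#[C:1]C(C)=O` is a neutral molecule drawn with two formal charges. Its carbon C1 carries an acetyl group and is triple-bonded to N7, which bears the formal positive charge, while the formal negative charge stands on N4, which carries a methyl group. The partner `[N:6]#[C:2]c1cccc(Cl)c1` is an aromatic nitrile whose cyano carbon C2 is attached to a benzene ring with a chlorine atom in the meta position, and whose cyano nitrogen N6 is terminal. The new bond C1-N6 links the acetyl-bearing carbon to that terminal nitrogen, and the new bond N4-C2 links the methyl-bearing nitrogen to the aryl-bearing carbon. The product `CC(=O)[c:1]1[n:6][c:2](-c2cccc(Cl)c2)[n:4](C)[n:7]1` is a neutral triazole, a five-membered aromatic ring of two carbons and three nitrogens, with C1, N6, C2, N4 and N7 in that sequence around it. C1-N7 and N6-C2, each a triple bond on the reactant side, are each drawn as a ring double bond in the product, and the formal charges on N7 and N4 are gone. Everything here is at B3LYP-D3(BJ)/def2-SVP in the gas phase, the geometries and harmonic frequencies too; the class is one in which two molecules become one; both reaction energies are taken between the separate, relaxed molecules of the two sides, the reactant side's energy being taken off the product side's; each species counts as an ideal gas at 1 atm, 298.15 K. The correction of this step is +20.4 kcal/mol: its reaction energy is -82.2 kcal/mol in electronic energy and -61.8 kcal/mol in free energy. Two molecules end as one, so free motion has turned into vibration: the entropy term alone comes to +16.6 kcal/mol; zero-point energy and thermal enthalpy make up the other +3.8 kcal/mol of the correction. Over 22,021 computed steps of every class in which two molecules become one (up to 28 non-hydrogen atoms), the median of the corrections is +18.1 kcal/mol and four in five fall between +16.1 kcal/mol and +19.7 kcal/mol; so a step of no known class is estimated by its electronic reaction energy plus 18.1 kcal/mol, with 2.0 kcal/mol as the margin. That count is mostly of cycloadditions, though, and a whole class of any kind can lie outside its margin, often at about 15 kcal/mol. In this one class 63 steps are counted: median correction +19.5 kcal/mol, four fifths of them between +18.5 kcal/mol and +20.3 kcal/mol; this step's own correction lies over that range. With the class known, add 19.5 kcal/mol to a further step's electronic reaction energy to get the one in free energy, with a margin of 1.0 kcal/mol (how far that range reaches from its median); the margins told here describe the correction's spread, not the reaction energy's accuracy. For this step the count of molecules alone leads to -64.1 kcal/mol, the calculation to -61.8 kcal/mol: a gap of 2.3 kcal/mol, outside the count's margin of 2.0 kcal/mol. With the class's median instead, -82.2 kcal/mol plus 19.5 kcal/mol makes -62.7 kcal/mol, 0.9 kcal/mol away from the computed -61.8 kcal/mol, inside the class's margin of 1.0 kcal/mol; the nearer estimate is the class's; a step beyond the end of the class's range that lies nearer the median can still lie inside the class's margin, which is that range's longer side.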